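`CC(C)/[CH:6]=[S+:1]/[O-:4].NC(=O)[CH:5]=[CH2:8]`

Look at the five atoms in which the bonds change, C6, S1, O4, C5 and C8, and read them off the reaction as drawn: `CC(C)/[CH:6]=[S+:1]/[O-:4].NC(=O)[CH:5]=[CH2:8]>>CC(C)[C@H:6]1[S:1][O:4][C@@H:5](C(N)=O)[CH2:8]1`. What do you have on the left? C6 carries an isopropyl group and one hydrogen, and it is double-bonded to S1. S1 bears a formal positive charge and is singly bonded to O4, which bears a formal negative charge. That gives you a chain of three atoms, C6, S1 and O4, with a carbon at one end and an oxygen at the other. The second partner is `[CH2:8]=[CH:5]C(N)=O`, a primary amide on a carbon-carbon double bond: C5 carries the amide group and one hydrogen, and C8 is the methylene end.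

And on the right? The product `CC(C)[C@@H:6]1[CH2:8][C@H:5](C(N)=O)[O:4][S:1]1` has one ring of five atoms, running C6, S1, O4, C5, C8 and back to C6. Which bonds must be made to get there? Take the two ends of the chain. C6 is joined to C8 in the product, so C6-C8 forms. O4 is joined to C5 in the product, so O4-C5 forms. What becomes of the two double bonds? C6-S1 drops to a single bond, and C8-C5 drops to a single bond. S1 ends up with two single bonds, one to C6 and one to O4, and neither S1 nor O4 carries a formal charge in the product. The amide group stands on the ring carbon bonded to O4, the isopropyl group stands on the ring carbon bonded to S1, and C8 is the ring methylene between them.

What does the calculation add to the drawing? Its transition state is endo, with the amide carbonyl group s-cis to the reacting C8-C5 double bond, and there the reacting atoms form a ring of five atoms. So how high is the barrier of this step?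

Energies are electronic, at B3LYP-D3(BJ)/def2-SVP; the barrier is counted from the complex of the two partners; each number in a solvent rests on single points at the gas-phase geometries and is set against the gas phase; 0.5 kcal/mol or less counts as about the same. For this step the calculation gives a barrier of 13.4 kcal/mol in the gas phase. The conductor-like model lowers the barrier by 0.2 kcal/mol in acetonitrile and lowers it by 0.1 kcal/mol in toluene: both count as about the same as in the gas phase. SMD lowers the barrier by 0.6 kcal/mol in acetonitrile and lowers it by 0.1 kcal/mol in toluene: the second counts as about the same as in the gas phase. Which of the two continuum models is used, the conductor-like one or SMD, moves the barrier by no more than 0.5 kcal/mol for either solvent. By charge is meant the IAO charge. The labelled atoms are the isopropyl-bearing C6, S1, O4, the amide-bearing C5 and the methylene carbon C8; at them C6-C8 and O4-C5 form, and C6-S1 and C8-C5 drop to single bonds. Signs aside, the labelled atoms bear 0.39 e less charge at the transition state than at the reactant end of the path. Take 100 steps computed alike whose labelled atoms bear over 0.10 e less charge, signs aside, at the transition state: acetonitrile in the conductor-like model lowers the barrier in 31 of them, leaves it about the same in 35 and raises it in 34; this step is among the 35 with about the same barrier; in SMD acetonitrile lowers this step's barrier. A basis as small as def2-SVP describes oxidised sulfur poorly. This step's gas-phase barrier is better taken from ωB97M-V/def2-TZVP, which on the same geometries gives 21.0 kcal/mol.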